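The question is which bonds change in the step `C[O:3][C@@H:8](C)[C:1]#[CH:9]>>C[O:3][CH:9]=[C:1]=[CH:8]C` and what its barrier comes to in two kinds of calculation on one set of geometries. In the reactant `C[O:3][C@@H:8](C)[C:1]#[CH:9]`, C8 bears a methyl group, one hydrogen and the methoxy oxygen O3, and its fourth bond runs to C1, the inner carbon of a terminal alkyne whose outer carbon C9 bears one hydrogen. The steps of one class all share one pattern of changing bonds between the same elements; in this step a carbon-oxygen bond forms, a carbon-oxygen bond breaks, a carbon-carbon single bond becomes a double bond and a carbon-carbon triple bond becomes a double bond; the members are steps that start from one molecule, taken from two public data sets and computed anew. Membership goes by the changing bonds and by which of them share an atom, not by what else the molecule bears; the largest member has 8 non-hydrogen atoms. The reactant is an ether in which O3 bears a methyl group as its second substituent, and C8 is a stereocentre as drawn. The oxygen O3 shifts from C8 to C9, across the alkyne: O3-C8 breaks and O3-C9 forms in the same step. C1-C9 drops to a double bond, and C8-C1 rises to a double bond. At the saddle point, O3, C8, C1 and C9 form a ring of four atoms. The product is an allene, `C[O:3][CH:9]=[C:1]=[CH:8]C`: C1 is the centre of two double bonds and bears no substituent, C9 now bears the methoxy group and one hydrogen, and C8 bears the methyl group and one hydrogen. Both barriers are electronic energies in the gas phase, counted from the minimum at the reactant end of the path, on geometries from B3LYP-D3(BJ)/def2-SVP. This step's barrier is 64.8 kcal/mol at B3LYP/def2-SVP and 64.2 kcal/mol at B3LYP-D3(BJ)/def2-SVP: it moves by -0.6 kcal/mol. Eight of ten of the 34 steps of its class computed alike show a move between -1.4 kcal/mol and -0.5 kcal/mol, with a median of -0.8 kcal/mol: this step lies inside that span. With the median of the class added, the barrier at B3LYP/def2-SVP met the one at B3LYP-D3(BJ)/def2-SVP within 0.6 kcal/mol in eight of ten or more of the counted steps; the same sum and allowance serve for a next step computed alike. Taken as it is, this step's barrier at B3LYP/def2-SVP misses the one at B3LYP-D3(BJ)/def2-SVP by 0.6 kcal/mol; once the median is added the distance is 0.2 kcal/mol (the sum: 64.0 kcal/mol): within the allowance. This step is itself among the 34 steps counted.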